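Note to self, working from the drawing: `C/[CH:3]=[CH:4]/[CH:1]=[CH:2]/Cl.c1cc(C[CH:6]=[O:8])co1>>C[C@H:3]1[CH:4]=[CH:1][C@@H:2](Cl)[O:8][C@H:6]1Cc1ccoc1`. Chlorine sits on C2 at one end of the diene chain, and a methyl group sits on C3 at the other end. C1 and C4 between them carry hydrogen only. The partner is an aldehyde: C6 bears O8 and a hydrogen, and a methylene group links C6 to a furan ring.

As drawn, from left to right, this step is a hetero-Diels-Alder reaction of a diene with a heterodienophile.

The new bonds are C3-C6 and C2-O8, so the methyl-bearing end of the diene takes the aldehyde carbon and the chlorine-bearing end takes the oxygen. C4-C1 rises to a double bond. C3-C4 and C1-C2 each drop to a single bond, and C6-O8 drops to a single bond as well.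

The saddle point and the minima on both sides were optimised at B3LYP-D3(BJ)/def2-SVP; the other levels here are single points on those geometries. At the saddle point the reacting atoms form a ring of six atoms, and the shape is endo.

Open for these notes: how high is the barrier at that level? What does each of the other levels do to it? And what becomes of the reaction energy?

One convention from here on: unless something else is named, an energy here is an electronic energy at B3LYP-D3(BJ)/def2-SVP in the gas phase and a barrier is counted from the separated molecules.

Shifts come now, heights after them. To begin with the dispersion term: at B3LYP-D3(BJ)/def2-SVP, in electronic energy, the D3(BJ) dispersion term lowers the barrier, counted from the separated molecules, by 12.9 kcal/mol. The basis set is next: in electronic energy in the gas phase, the change from B3LYP-D3(BJ)/def2-SVP to B3LYP-D3(BJ)/6-31G(d)//B3LYP-D3(BJ)/def2-SVP moves the barrier, counted from the separated molecules, by 0.1 kcal/mol: the two values count as about the same. Three levels remain, all on this same saddle point. The opening one of the three: in electronic energy in the gas phase, the change from B3LYP-D3(BJ)/def2-SVP to M06-2X/def2-TZVP//B3LYP-D3(BJ)/def2-SVP raises the barrier, counted from the separated molecules, by 6.0 kcal/mol. The second: in electronic energy in the gas phase, the change from B3LYP-D3(BJ)/def2-SVP to PBE0-D3(BJ)/def2-TZVP//B3LYP-D3(BJ)/def2-SVP raises the barrier, counted from the separated molecules, by 1.6 kcal/mol. The third: in electronic energy in the gas phase, the change from B3LYP-D3(BJ)/def2-SVP to ωB97M-V/def2-TZVP//B3LYP-D3(BJ)/def2-SVP raises the barrier, counted from the separated molecules, by 5.4 kcal/mol.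

Now the heights themselves for this diene and this aldehyde: the barrier in electronic energy above the separated molecules in the gas phase, always with the saddle point and the minima on both sides as optimised at B3LYP-D3(BJ)/def2-SVP, comes to 18.1 kcal/mol at B3LYP-D3(BJ)/def2-SVP, 31.0 kcal/mol at B3LYP/def2-SVP, 18.0 kcal/mol at B3LYP-D3(BJ)/6-31G(d), 24.1 kcal/mol at M06-2X/def2-TZVP, 19.7 kcal/mol at PBE0-D3(BJ)/def2-TZVP and 23.5 kcal/mol at ωB97M-V/def2-TZVP.

Now the reaction energies, on the same geometries. The step as drawn comes out with a reaction energy of -25.4 kcal/mol at B3LYP-D3(BJ)/def2-SVP in the gas phase, in electronic energy, between the separate, relaxed molecules of the two sides. Beside it stands a reaction energy of -15.5 kcal/mol at B3LYP/def2-SVP//B3LYP-D3(BJ)/def2-SVP in the gas phase, in electronic energy, between the separate, relaxed molecules of the two sides. The basis-set entry is a reaction energy of -25.7 kcal/mol at B3LYP-D3(BJ)/6-31G(d)//B3LYP-D3(BJ)/def2-SVP in the gas phase, in electronic energy, between the separate, relaxed molecules of the two sides. The three remaining levels open with a reaction energy of -25.4 kcal/mol at M06-2X/def2-TZVP//B3LYP-D3(BJ)/def2-SVP in the gas phase, in electronic energy, between the separate, relaxed molecules of the two sides. Then comes a reaction energy of -27.1 kcal/mol at PBE0-D3(BJ)/def2-TZVP//B3LYP-D3(BJ)/def2-SVP in the gas phase, in electronic energy, between the separate, relaxed molecules of the two sides. These notes close with a reaction energy of -26.2 kcal/mol at ωB97M-V/def2-TZVP//B3LYP-D3(BJ)/def2-SVP in the gas phase, in electronic energy, between the separate, relaxed molecules of the two sides.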